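Groups on the reacting atoms, read off the drawing: `C[C:8](C)=[N+:4]=[N-:6].CS[C:9](C)=[CH2:7]>>CS[C@@:9]1(C)[N:6]=[N:4][C:8](C)(C)[CH2:7]1`. Two methyl groups sit on C8, a methyl group and a methylthio group on C9, and two hydrogens on C7. As drawn, from left to right, this step is a 1,3-dipolar cycloaddition of a diazo compound to an alkene.

Left side, my notes: `C[C:8](C)=[N+:4]=[N-:6]` is a chain of C8, N4 and N6 joined by double bonds, with a formal positive charge on N4 and a formal negative charge on N6, which is the terminal atom and carries no substituent. The alkene `[CH2:7]=[C:9](C)SC` has its double bond between C9 and C7, and C7 is the methylene end. Right side: one molecule, `CS[C@:9]1(C)[CH2:7][C:8](C)(C)[N:4]=[N:6]1`, with no formal charges. New bonds: C8-C7 forms, joining the dimethyl carbon to the methylene end, and N6-C9 forms, joining the terminal nitrogen to the sulfur-bearing carbon. C7-C9 drops to a single bond, and C8-N4 drops to a single bond. The ring has five atoms, in the order C9, N6, N4, C8, C7, and its one double bond lies between N4 and N6. C9 is a stereocentre in the product, drawn as a single enantiomer.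

One set of geometries, optimised at B3LYP-D3(BJ)/def2-SVP, serves both levels; the comparison is of electronic energies in the gas phase; each reaction energy is taken between the separate, relaxed molecules of the two sides. This step's reaction energy is -29.1 kcal/mol at B3LYP/def2-SVP and -37.9 kcal/mol at B3LYP-D3(BJ)/def2-SVP, a shift of -8.8 kcal/mol. Within the class, over 719 counted steps, the median shift is -7.8 kcal/mol, with eight of ten between -9.7 kcal/mol and -6.3 kcal/mol; this step, one of those counted, lies inside that span. For a further step of this class, take 7.8 kcal/mol off the value at B3LYP/def2-SVP, and the result estimates that step's reaction energy at B3LYP-D3(BJ)/def2-SVP, allowing 1.9 kcal/mol (how far that span reaches from its median); the margin is on the shift between the two levels alone, not on how accurate either level is. This step by the rule: -29.1 kcal/mol less 7.8 kcal/mol comes to -36.9 kcal/mol, where B3LYP-D3(BJ)/def2-SVP gives -37.9 kcal/mol, a gap of 1.0 kcal/mol, inside the margin.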